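What is the molecule, as drawn? The whole step is `O=CC[C@H:5]1C[NH:2]1>>O=CC[C-:5]1C[NH2+:2]1`. On the left stands a three-membered ring of two carbons and one nitrogen, an aziridine. One ring carbon is a plain methylene. The other, C5, carries the hydrogen H5 and a side chain, a methylene group that ends in an aldehyde. The ring nitrogen N2 is bonded directly to C5 and already bears one hydrogen of its own.

What changes between the two drawings? H5 leaves the ring carbon and arrives on the neighbouring nitrogen: C5-H5 breaks, and N2-H5 forms. The ring, the side chain and the aldehyde are drawn alike on both sides. On the right C5 has a formal negative charge and N2, now with two hydrogens, a formal positive one.

A drawing gives only whole bonds. What has to be known next is how much of each bond exists at the two ends of the path and at the saddle point between them.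

In the order reactant end of the path, transition state, product end, the bonds that change have these Wiberg orders (IAO basis, at B3LYP-D3(BJ)/def2-SVP): N2-H5 0.02, 0.51, 0.87; C5-H5 0.94, 0.40, 0.06.

Is the motion across the saddle point really that of H5 between its two neighbours, the ring carbon it leaves and the ring nitrogen it joins? The vibrational analysis speaks to this: the transition state has a single imaginary frequency of 1107i cm-1; of the stretching of the two forming and breaking bonds in that mode N2-H5 and C5-H5 make up the largest shares, 50% and 50%.

The formal charges of the drawing sit on C5 and N2. What do the atoms themselves carry along the path?

The IAO charges on the named atoms, at B3LYP-D3(BJ)/def2-SVP, in e, each at the reactant end of the path, at the transition state and at the product end: C5 -0.02, -0.16, -0.29; H5 0.13, 0.23, 0.24; N2 -0.42, -0.44, -0.25.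

Which atom has changed furthest toward the negative side on the climb? In the calculation, among the named atoms C5 has become more negative by 0.14 e on the way to the transition state, more than any other. That atom is the substituted ring carbon, the one that holds the side chain and gives up its hydrogen. And toward the positive side? By the same analysis, among the named atoms H5 has become more positive by 0.10 e on the way to the transition state, more than any other. That is the migrating hydrogen itself, held between carbon and nitrogen. How much of the whole change has happened when the top is reached? Counted over the three atoms, about half of the shift in charge on the named atoms is done by the transition state.

One question remains: how high is the top of this path? The computed profile has a barrier in electronic energy above the minimum at the reactant end of the path at ωB97M-V/def2-TZVP//B3LYP-D3(BJ)/def2-SVP in the gas phase that comes to 76.6 kcal/mol.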